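Start from what sits on the reacting atoms in `Fc1c(F)c(F)c(-c2ccc([C:3]3=[CH:4][C:7](=[O:8])[C:6](=[O:5])[O:2]3)cc2)c(F)c1F>>Fc1c(F)c(F)c(-c2ccc([C:3]([CH:4]=[C:7]=[O:8])=[O:2])cc2)c(F)c1F.[C-:6]#[O+:5]`. The step drawn here, read from left to right, is a loss of carbon monoxide from a furan-2,3-dione to an alpha-oxoketene.

The left side comes first. One ring holds everything that reacts, and it is five-membered: four carbons and one oxygen. Going round it by label: O2 is the ring oxygen, bonded to C3 and to C6. C6 is a carbonyl carbon bearing O5, and it is bonded to C7, a second carbonyl carbon, which bears O8. So the two carbonyl groups are directly joined. C4 bears the ring's one hydrogen, with a single bond to C7 and a double bond to C3. C3 carries the aryl substituent: a benzene ring whose para position bears a pentafluorophenyl group. None of the bonds in that biaryl part changes, and the five fluorines stay where they are.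

Now the changes, label by label. Two bonds break, O2-C6 and C6-C7, and that opens the ring and takes C6 away with O5 still on it. C6-O5 rises to a triple bond. O2-C3 rises to a double bond. C4-C3 drops to a single bond. C7-C4 rises to a double bond. Nothing forms between atoms that were unbonded on the left; the remaining changes are all changes of order.

New on the right: C3 is a ketone carbon with O2 as its oxygen, and it keeps the aryl group. C4 keeps its hydrogen, and C7 is the ketene carbon, doubly bonded to both C4 and O8. The second product is carbon monoxide, made of C6 and O5.

Electronic energies in the gas phase, barriers from the reactant at its lowest located minimum; both levels on geometries from B3LYP-D3(BJ)/def2-SVP. From B3LYP-D3(BJ)/def2-SVP to B3LYP-D3(BJ)/def2-TZVP this step's barrier goes from 28.2 kcal/mol to 25.1 kcal/mol: by -3.1 kcal/mol. Eight of ten of the 219 steps of its class computed alike show a move between -4.3 kcal/mol and -2.9 kcal/mol, with a median of -3.4 kcal/mol: this step lies inside that span. The barrier at B3LYP-D3(BJ)/def2-SVP with the class's median added came within 0.9 kcal/mol of the barrier at B3LYP-D3(BJ)/def2-TZVP in eight of ten or more of these steps: allow for as much on a next step of the class. This step's own sum, 24.8 kcal/mol, misses its barrier at B3LYP-D3(BJ)/def2-TZVP by 0.3 kcal/mol: within the allowance.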